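How high is the climb for this step, and what does its transition state look like?

Let us begin with what the forecaster could see and what it could not. The forecaster saw the structures, the bonds that change, the level, the medium and what was asked; it saw no number of the calculation. The step as drawn is `CC[C@H:1]([CH2:5]c1ccco1)[O:9][C:6](SC)=[S:8]>>CC/[CH:1]=[CH:5]/c1ccco1.CS[C:6](=[O:9])[SH:8]`. The step drawn here, read from left to right, is a Chugaev elimination.

Read the left side slowly. C1 carries an ethyl group and O9, while C5 carries H5 and the furan ring. O9 joins C1 to C6, and C6 bears S8 by a double bond and also a second sulfur with a methyl group on it. On the right side, H5-S8 forms, while H5-C5 and C1-O9 break. C5-C1 rises to a double bond, O9-C6 rises to a double bond, and C6-S8 drops to a single bond. For S8 to take H5, the reacting atoms must form a ring of six atoms: S8, C6, O9, C1, C5 and H5.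

From these structures the forecaster reasoned toward a barrier. It expected C1 to acquire some positive character as C1-O9 stretched. The forecaster thought that the ethyl group would support this moderately. It reasoned that the furan ring could delocalize whatever character built up on C5. The forecaster argued that conjugation in the new alkene should lower the product and with it the transition state. The step should then be noticeably easier than for a plain alkyl relative. For the lengths, the forecaster pictured sulfur as a large, soft acceptor. H5 would then sit roughly midway between C5 and S8, with H5-C5 stretched and H5-S8 still long. The forecaster judged bond breaking and bond making to be comparably advanced and so expected a central transition state.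

Now to the height of the climb. Unless something else is named, barriers are counted from the reactant at its lowest located minimum and given in electronic energy, in the gas phase, at ωB97M-V/def2-TZVP//B3LYP-D3(BJ)/def2-SVP. The calculation gives a barrier of 42.0 kcal/mol at ωB97M-V/def2-TZVP//B3LYP-D3(BJ)/def2-SVP in the gas phase, in electronic energy, above the reactant at its lowest located minimum. The blind forecast of 32.0 kcal/mol for the barrier in electronic energy above the reactant at its lowest located minimum at ωB97M-V/def2-TZVP//B3LYP-D3(BJ)/def2-SVP in the gas phase came out 10.0 kcal/mol too low. For the step as a whole there is a reaction energy of 12.6 kcal/mol at ωB97M-V/def2-TZVP//B3LYP-D3(BJ)/def2-SVP in the gas phase, in electronic energy, between the separate, relaxed molecules of the two sides.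

Next, the geometry, taking the bonds one at a time. For the bond that breaks at C5, the computed path has H5-C5 measuring 1.10 Å at the reactant end of the path and H5-C5 measuring 1.26 Å at the transition state. The forecast of 1.35 Å for H5-C5 came out 0.09 Å too long, which counts as a hit. On the sulfur side, the new bond stands at H5-S8 measuring 1.35 Å at the product end of the path, while the optimised saddle point has H5-S8 measuring 1.79 Å at the transition state. The forecast of 1.65 Å for H5-S8 came out 0.14 Å too short. The bond that breaks at C1 has C1-O9 measuring 1.46 Å at the reactant end of the path and C1-O9 measuring 2.07 Å at the transition state. Around C5-C1 the structure has an angle H5-C5-C1-O9 of 30° at the transition state.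

That structure has a single imaginary frequency of 571i cm-1. The motion in it can be divided among the bonds. Of the stretching of the three forming and breaking bonds in the imaginary mode, H5-S8 makes up 50%, and of the stretching of the three forming and breaking bonds in the imaginary mode, H5-C5 makes up 40%. Of the stretching of the three forming and breaking bonds in the imaginary mode, C1-O9 makes up 10%.

Lengths are one yardstick, and we need a second one. Charges are IAO charges and bond orders are Wiberg bond orders in the IAO basis, at B3LYP-D3(BJ)/def2-SVP. Oxygen O9 has a charge of -0.31 e on O9 at the reactant end of the path and a charge of -0.43 e on O9 at the transition state. Sulfur S8 has a charge of -0.21 e on S8 at the reactant end of the path and a charge of -0.19 e on S8 at the transition state.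

Now look at the saddle point through its bonds. The three bonds that form or break show H5-S8 with a bond order of 0.33, H5-C5 with a bond order of 0.55 and C1-O9 with a bond order of 0.30. The other three in the ring show C5-C1 with a bond order of 1.28, O9-C6 with a bond order of 1.52 and C6-S8 with a bond order of 1.27.

How far has each bond come? H5-S8 has covered 34% of the way to its product bond order, and H5-C5 has covered 40% of the way to its product bond order. C1-O9 has covered 66% of the way to its product bond order. C1-O9 is further along than H5-S8 at the transition state, and at the transition state, C1-O9 is further along than H5-C5. The breaking of C1-O9 thus runs further ahead of bond making than the forecaster's guess of comparable progress allowed. Along the path the bonds change in one stage. On average the three forming and breaking bonds stand at 47% of their change in bond order at the transition state. The blind forecast that the transition state would be central holds: this is a central transition state.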